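We begin with the frontier orbital energies of the two molecules on the board. Partner A is `[CH2-:5][N+:9]#[C:6]c1ccccc1`, which bears C5, C6 and N9, and partner B is `C[C:2](=[O:7])CF`, which bears C2 and O7. Unless the sentence names something else, read every energy as electronic energy at ωB97M-V/def2-TZVP on geometries from B3LYP-D3(BJ)/def2-SVP in the gas phase and every barrier as measured from the complex of the two partners. For partner A the calculation places the HOMO of partner A at -5.4 eV at B3LYP-D3(BJ)/def2-SVP and the LUMO of partner A at -1.6 eV at B3LYP-D3(BJ)/def2-SVP, and partner B has the HOMO of partner B at -7.1 eV at B3LYP-D3(BJ)/def2-SVP and the LUMO of partner B at -0.8 eV at B3LYP-D3(BJ)/def2-SVP. Which filled orbital faces which empty one across the narrower gap? Here the gap from the HOMO of partner A to the LUMO of partner B at B3LYP-D3(BJ)/def2-SVP, 4.6 eV, is smaller than the gap from the HOMO of partner B to the LUMO of partner A at B3LYP-D3(BJ)/def2-SVP, 5.6 eV.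

Now we write out the step itself: `c1ccc([C:6]#[N+:9][CH2-:5])cc1.C[C:2](CF)=[O:7]>>C[C@:2]1(CF)[C:6](c2ccccc2)=[N:9][CH2:5][O:7]1`. As drawn, from left to right, this step is a 1,3-dipolar cycloaddition of a nitrile ylide to a carbonyl group.

Let us read the drawing atom by atom. In partner A, C6 carries the phenyl ring and is joined to N9, which bears a formal positive charge. N9 is joined in turn to C5, a methylene end with a formal negative charge. In partner B, C2 carries a methyl group and a fluoromethyl group, and it is doubly bonded to O7. Two bonds form, C6-C2 and C5-O7. The bond C2-O7 drops to a single bond, and C6-N9 drops from a triple to a double bond. The product as drawn holds a five-membered ring.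

How long are the new bonds at the saddle point? The optimised structure has lengths of 2.14 Å for C6-C2 and 2.31 Å for C5-O7 at the transition state. The finished ring has C6-C2 measuring 1.54 Å at the product end of the path and C5-O7 measuring 1.42 Å.

Which of the two new bonds has come further? Here bond orders are Wiberg bond orders in the IAO basis and charges are IAO charges, at B3LYP-D3(BJ)/def2-SVP. The saddle point carries C6-C2 with a bond order of 0.37 at the transition state and C5-O7 with a bond order of 0.19. In terms of progress, C6-C2 has covered 36% of the way to its product bond order, and C5-O7 has covered 19% of the way to its product bond order. At the transition state, C6-C2 is further along than C5-O7.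

What is the shape of the whole path, and where on it does the saddle point lie? Along the path the bonds change in one stage, and the saddle point is early.

Which partner gives electrons? In the calculation, partner A has given up 0.28 e of charge at the transition state, and partner B has taken up 0.28 e of charge at the transition state.

What does it cost to bend each partner into shape? We find that the electronic distortion energy of partner A at B3LYP-D3(BJ)/def2-SVP in the gas phase, 11.4 kcal/mol, and that of partner B, 11.2 kcal/mol, are about the same. Against that cost stands an electronic interaction energy of -25.8 kcal/mol between the two distorted partners at the transition state at B3LYP-D3(BJ)/def2-SVP in the gas phase.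

How high is the climb from the complex? The calculation arrives at a barrier that comes to 5.7 kcal/mol in electronic energy above the complex of the two partners at ωB97M-V/def2-TZVP//B3LYP-D3(BJ)/def2-SVP in the gas phase.

And where does the step end? The path ends with a reaction energy of -53.5 kcal/mol in electronic energy between the minima at the two ends of the path at ωB97M-V/def2-TZVP//B3LYP-D3(BJ)/def2-SVP in the gas phase.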